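Two bonds have to be made in `C[C:2]#[N+:8][S-:6].C/[N:4]=[CH:1]/CC(F)F>>C[C:2]1=[N:8][S:6][N:4](C)[C@H:1]1CC(F)F`: C2-C1 and S6-N4 form, and no bond breaks outright. C1-N4 drops to a single bond, while C2-N8 is drawn triple on the left and double on the right. As drawn, from left to right, this step is a 1,3-dipolar cycloaddition of a nitrile sulfide to an imine. This way round is computed here as a rival to the other one; whether partners of these two kinds take it in an experiment is not said here. Partner A is `C[C:2]#[N+:8][S-:6]`, which bears C2, S6 and N8, and partner B is `C/[N:4]=[CH:1]/CC(F)F`, which bears C1 and N4. N8 stands between C2 and S6, so the two ends of partner A can reach the two atoms of the double bond in partner B: C2 meets C1, and S6 meets N4. A methyl group sits on C2 and another on N4, while C1 bears one hydrogen and a methylene group that leads to a difluoromethyl end. Partner A is drawn with a formal positive charge on N8 and a formal negative charge on S6; the product carries neither. The product `CC1=NSN(C)[C@H]1CC(F)F` contains a five-membered ring.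

Several questions are open. Do the two new bonds arise in one passage or by way of an intermediate? How long are they at the saddle point? Which partner gives electrons? How high is the climb, and where does the step end?

On the first question, the path has a single stage. The optimised saddle point has lengths of 2.10 Å for C2-C1 and 2.58 Å for S6-N4 at the transition state. The path ends with a C2-C1 distance of 1.54 Å at the product end of the path and an S6-N4 distance of 1.76 Å. How far has each new bond come? Here, the charges are IAO charges and the bond orders are of Wiberg's kind, in the IAO basis, at B3LYP-D3(BJ)/def2-SVP. The saddle point carries C2-C1 with a bond order of 0.36 at the transition state and S6-N4 with a bond order of 0.29. The two multiple bonds appear as C2-N8 with a bond order of 2.09 and C1-N4 with a bond order of 1.58. C2-C1 stands at 38% of its change in bond order, and S6-N4 stands at 30% of its change in bond order. On the scale from reactants to product, the saddle point is early.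

The frontier orbitals offer two pairings across the partners: the gap from the HOMO of partner B to the LUMO of partner A at B3LYP-D3(BJ)/def2-SVP, 7.0 eV, is larger than the gap from the HOMO of partner A to the LUMO of partner B at B3LYP-D3(BJ)/def2-SVP, 5.4 eV. The flow of charge is direct: partner A has given up 0.09 e of charge at the transition state, and partner B has taken up 0.09 e of charge at the transition state. The sulfur end of partner A appears as S6 with a charge of -0.13 e at the reactant end of the path, and then as S6 with a charge of 0.11 e at the transition state.

Crossing the saddle point is a motion with a single imaginary frequency of 397i cm-1. In that motion, of the stretching of the two forming bonds in the imaginary mode, C2-C1 makes up 81%.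

For the height of the climb, an energy convention is needed: what follows is electronic energy at ωB97M-V/def2-TZVP on geometries from B3LYP-D3(BJ)/def2-SVP in the gas phase wherever nothing else is named, with each barrier counted from the separated molecules. The calculation gives a barrier of 16.3 kcal/mol in electronic energy above the separated molecules at ωB97M-V/def2-TZVP//B3LYP-D3(BJ)/def2-SVP in the gas phase. Where does the step end? The two sides of the reaction are separated by a reaction energy of -37.4 kcal/mol in electronic energy between the separate, relaxed molecules of the two sides at ωB97M-V/def2-TZVP//B3LYP-D3(BJ)/def2-SVP in the gas phase.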